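The benzyl member is `CO[C@H:5]1[C:6](=O)[CH:4]=[C:1]1Cc1ccccc1>>CO/[CH:5]=[C:1](/Cc1ccccc1)[CH:4]=[C:6]=O` and the trimethylsiloxy member is `CO[C@@H:5]1[C:6](=O)[CH:4]=[C:1]1O[Si](C)(C)C>>CO/[CH:5]=[C:1](/O[Si](C)(C)C)[CH:4]=[C:6]=O`.

As drawn, from left to right, either reaction is an electrocyclic ring opening of a cyclobutenone to a vinylketene.

The one change between the two structures is the group on C1: a benzyl group in the benzyl member, a trimethylsiloxy group in the trimethylsiloxy member. Each reactant is a cyclobutenone, a four-membered carbon ring that carries a ketone and a ring double bond. In both members C6 is the ketone carbon, C4 carries a hydrogen and is double-bonded to C1, and C5 carries a hydrogen and a methoxy group and links C1 to C6. As drawn, C6-C5 breaks and the ring opens. C1-C5 rises to a double bond, C4-C1 drops to a single bond, and C6-C4 rises to a double bond. The changed group stands next to the breaking bond: its carbon, C1, is bonded to C5, one end of C6-C5. C1 is also the atom shared by C1-C5 and C4-C1. Each product is an open-chain vinylketene. Its ketene unit is C4, C6 and the oxygen on C6, C5 holds the methoxy group at the end of the chain, and C1 still bears the benzyl or trimethylsiloxy group.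

The two barriers have the same kind of zero: the reactant at its lowest located minimum; one set of geometries, from the gas phase, serves both media; at 1.0 kcal/mol or less a gap counts as too close to call; the barriers are given in electronic energy, all of them at B3LYP-D3(BJ)/def2-SVP.

The benzyl member's barrier stands at 36.4 kcal/mol and the trimethylsiloxy member's at 35.2 kcal/mol in the gas phase; between the two lies a gap of 1.2 kcal/mol, the trimethylsiloxy member being the lower.

In a conductor-like polarizable continuum model of toluene one finds a barrier of 36.4 kcal/mol for the benzyl member and of 35.3 kcal/mol for the trimethylsiloxy member: the two lie 1.1 kcal/mol apart, and the trimethylsiloxy member has the lower barrier.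

From the gas phase to the conductor-like model of toluene the benzyl member's barrier moves by 0.0 kcal/mol and the trimethylsiloxy member's by +0.1 kcal/mol; the gap between the two, counted as the trimethylsiloxy member's barrier less the benzyl member's, changes from -1.2 kcal/mol to -1.1 kcal/mol, by 0.1 kcal/mol.

Over 350 counted pairs, made of 307 reactions of this class, by size, the median move is 0.8 kcal/mol for a barrier and 0.2 kcal/mol for a gap, and eight gaps of ten move by 0.4 kcal/mol or less; counted over the 237 pairs whose gap is called in the gas phase: the same order in the conductor-like model of toluene in 224, the other order in none, too close to call in 13; this pair is among those counted.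

Should a further pair of this class come up, the gap in the gas phase carries over to the conductor-like model of toluene as it is, within 0.4 kcal/mol in eight cases of ten; the barriers themselves move at least twice as far: 0.8 kcal/mol in the median against 0.2 kcal/mol; the 0.4 kcal/mol comes from the spread of the gaps' moves and says nothing of the error of the continuum model.

This pair's gap moves by 0.1 kcal/mol, within the allowance of 0.4 kcal/mol; and the order stands: the lower barrier is the trimethylsiloxy member's in the gas phase and in the conductor-like model of toluene.

How often such an estimate holds was counted on some computed cases of the class; for further cases it may hold less often.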